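`CCC[C:8]#[N+:5][S-:4].C1CC1[CH:9]=[CH2:2]`

Both reactions start from `CCC[C:8]#[N+:5][S-:4]`, whose reacting end runs C8, N5, S4, with a positive charge drawn on N5 and a negative one on S4. Its partner in each case is an alkene with a bare methylene end at C2 and one group on C9. In one reaction that group is cyclopropyl, `[CH2:2]=[CH:9]C1CC1`. In the other it is thiazol-2-yl, `C=Cc1nccs1`, attached through the ring carbon that lies between nitrogen and sulfur.

Two bonds form, C8-C2 and S4-C9. C2-C9 drops to a single bond, and C8-N5 drops to a double bond. The one group that differs sits directly on C9, an atom that gains a bond in this step. What does that group do to the barrier?

From the structures, the forecaster pictured electron deficiency and radical-like character building up on C9 at the transition state. It reasoned that the group on C9 would decide how well that would be tolerated. The forecaster expected cyclopropyl to act as a weak donor and to give that centre only modest help. It expected the conjugated thiazol-2-yl ring to lower the empty orbital of the alkene and to spread the charge or radical character over the ring. Both effects should pull the same way, and the forecaster concluded that the thiazol-2-yl member would have the lower barrier by a stated margin.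

What follows is electronic energy at ωB97M-V/def2-TZVP on geometries from B3LYP-D3(BJ)/def2-SVP in the gas phase wherever nothing else is named, with each barrier counted from the separated molecules. The blind forecast that the thiazol-2-yl member would have the lower barrier holds: the barrier in electronic energy above the separated molecules at ωB97M-V/def2-TZVP//B3LYP-D3(BJ)/def2-SVP in the gas phase for the cyclopropyl member, 9.7 kcal/mol, is higher than that for the thiazol-2-yl member, 7.8 kcal/mol. Set side by side, the barrier in electronic energy above the separated molecules at ωB97M-V/def2-TZVP//B3LYP-D3(BJ)/def2-SVP in the gas phase of the thiazol-2-yl member lies 1.9 kcal/mol below that of the cyclopropyl member. On the size of that gap, the blind forecast of 2.5 kcal/mol for the gap by which the thiazol-2-yl member would lie below the other, both barriers taken in electronic energy above the separated molecules at ωB97M-V/def2-TZVP//B3LYP-D3(BJ)/def2-SVP in the gas phase, came out 0.6 kcal/mol too large, which counts as a hit.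

Next come the transition states themselves. Bond orders are Wiberg bond orders in the IAO basis, at B3LYP-D3(BJ)/def2-SVP. The group stands on C9. How long are S4-C9 and C8-C2 in each member, and how far has each come? The two members are about the same in the C8-C2 distance, the S4-C9 distance, the mean share of their change in bond order that the two forming bonds have made and the synchronicity, all at the transition state. The transition state is early in both members.

Where does the step end? The product keeps its group on C9, now a ring carbon bonded to S4 and C2. The reaction energy in electronic energy between the separate, relaxed molecules of the two sides at ωB97M-V/def2-TZVP//B3LYP-D3(BJ)/def2-SVP in the gas phase for the cyclopropyl member, -50.3 kcal/mol, is lower than that for the thiazol-2-yl member, -48.9 kcal/mol.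

And how do the two barriers look at the level that supplied the geometries? The barrier in electronic energy above the separated molecules at B3LYP-D3(BJ)/def2-SVP in the gas phase for the cyclopropyl member, 4.2 kcal/mol, is higher than that for the thiazol-2-yl member, 1.4 kcal/mol.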